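Which groups sit on or next to the reacting atoms can be read off the reaction as drawn: `COC(=O)[C:9]1=[CH:8][C@H:5]2C[C@@](C)(OC)[C@@H:4]1[O:2][C:3]2=O>>COC(=O)[C:9]1=[CH:4][C@](C)(OC)C[CH:5]=[CH:8]1.O=[C:3]=[O:2]`. The step drawn here, read from left to right, is a retro-Diels-Alder loss of carbon dioxide from the bicyclic adduct of a 2-pyrone and an alkene.

What sits at the atoms that react? C9 carries the methyl ester group and is double-bonded to C8, which bears one hydrogen. C4 and C5 are the two bridgeheads, each with one hydrogen. C4 is bonded to C9, to O2 and to a carbon that carries a methyl group and a methoxy group. C5 is bonded to C8, to C3 and to a methylene carbon.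

What joins the bridgeheads? Three bridges do, each of two atoms: C8 and C9, then the methylene carbon and its substituted neighbour, then O2 and C3. C3 is a carbonyl carbon, and with O2 it makes up an ester link. The reactant holds a six-membered carbon ring, and no atom in it carries a formal charge.

What stands on the product side? Two neutral molecules stand there: a cyclohexadiene with the methyl ester group on C9, and carbon dioxide, built from C3, O2 and the carbonyl oxygen of C3.

Which bonds are gone, and which are new? C5-C3 breaks and C4-O2 breaks. No new bond joins atoms that stood apart in the reactant. C5-C8 rises to a double bond, C9-C4 rises to a double bond, and C8-C9 drops to a single bond. O2-C3 rises to a double bond in the carbon dioxide.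

One set of geometries, optimised at B3LYP-D3(BJ)/def2-SVP, serves both levels; the comparison is of electronic energies in the gas phase; each reaction energy is taken between the separate, relaxed molecules of the two sides. From B3LYP-D3(BJ)/def2-SVP to B3LYP-D3(BJ)/def2-TZVP this step's reaction energy goes from -1.5 kcal/mol to -8.9 kcal/mol; that is a shift of -7.4 kcal/mol. In this class, with 384 steps counted, the median shift is -6.7 kcal/mol and eight of ten fall between -7.5 kcal/mol and -6.2 kcal/mol; this step, one of those counted, lies inside that span. With a further step of this class in hand, take 6.7 kcal/mol off its reaction energy at B3LYP-D3(BJ)/def2-SVP to estimate the one at B3LYP-D3(BJ)/def2-TZVP, allowing 0.8 kcal/mol (how far the span above reaches from its median); such a margin covers the move from one level to the other and says nothing of the error left at the second. For this step the rule yields -1.5 kcal/mol less 6.7 kcal/mol, that is -8.2 kcal/mol; the value computed at B3LYP-D3(BJ)/def2-TZVP is -8.9 kcal/mol, 0.7 kcal/mol away, inside the margin.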